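`C/[N:1]=[N+:4](\C)[N-:8]C.N#CC[CH:2]=[CH2:6]>>C[N:1]1[N:4](C)[N:8](C)[C@@H:2](CC#N)[CH2:6]1`

`C/[N:1]=[N+:4](\C)[N-:8]C.O=[N+]([O-])[CH:2]=[CH2:6]>>C[N:1]1[N:4](C)[N:8](C)[C@@H:2]([N+](=O)[O-])[CH2:6]1`

One class holds both reactions shown: taken from left to right as drawn, either one is a 1,3-dipolar cycloaddition of an azimine to an alkene.

Both reactions start from the same azimine, a chain of three nitrogens, N1, N4 and N8, each carrying a methyl group. N1 and N4 share a double bond, N4 carries a plus charge and N8 a minus charge. The partner in both is a terminal alkene, with C2 as its substituted carbon and C6 as its methylene end. The right-hand side of each reaction is a single molecule with a ring of five atoms: N1, N4, N8, C2 and C6. Two bonds form, N1-C6 and N8-C2, and no bond breaks. The N1-N4 double bond drops to a single bond, the C6-C2 double bond drops to a single bond, and the drawn charges on N4 and N8 are gone. The one group that is changed sits directly on C2, an atom whose bonds change: an alkene carbon on the left-hand side, a ring carbon bonded to N8 on the right-hand side. In the cyanomethyl member that group is tied to C2 through its methylene carbon, which carries the cyano group. In the nitro member it is tied to C2 through the nitro nitrogen.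

Only the level changes; the reaction energies stay electronic and in the gas phase; the four numbers rest on the structures optimised at B3LYP-D3(BJ)/def2-SVP; one definition serves both members: right-hand side less left-hand side, taken between the separate, relaxed molecules of the two sides; lower means more negative or less positive, and a lower member is named only where the two differ by more than 1.0 kcal/mol.

At B3LYP/def2-SVP, -25.8 kcal/mol is computed as the reaction energy of the cyanomethyl member, -29.1 kcal/mol as that of the nitro member; the nitro member's reaction energy is the lower of the two, by 3.3 kcal/mol.

For the reaction energy at B3LYP-D3(BJ)/def2-SVP the calculation returns -34.4 kcal/mol for the cyanomethyl member and -36.9 kcal/mol for the nitro member; the two differ by 2.5 kcal/mol, with the nitro member the lower.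

Subtracting the cyanomethyl member's reaction energy from the nitro member's gives the energy of a formal exchange: the nitro member's reaction forwards, the cyanomethyl member's backwards.

Between B3LYP/def2-SVP and B3LYP-D3(BJ)/def2-SVP the shifts in reaction energy are -8.6 kcal/mol for the cyanomethyl member, -7.8 kcal/mol for the nitro member; the difference reads -3.3 kcal/mol at B3LYP/def2-SVP and -2.5 kcal/mol at B3LYP-D3(BJ)/def2-SVP and so changes by 0.8 kcal/mol.

The count for this class covers 300 pairs built from 222 reactions: 0.5 kcal/mol is the median size of a difference's change, 9.4 kcal/mol that of a reaction energy's shift; in eight pairs out of ten the change is 1.1 kcal/mol or less; 228 pairs can be ranked at B3LYP/def2-SVP, and at B3LYP-D3(BJ)/def2-SVP the ranking is unchanged in 213, reversed in none and lost, as too close, in 15; the pairs counted for the class include this pair.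

If a further pair from the class is to be judged, take the difference at B3LYP-D3(BJ)/def2-SVP to be its value at B3LYP/def2-SVP: within 1.1 kcal/mol of that value eight times out of ten; the lower member stays the lower in 213 of 228 pairs that can be ranked; for a single reaction energy the median shift is 9.4 kcal/mol: at least twice a difference's 0.5 kcal/mol; the accuracy of either level is not what these counts test.

The rule, applied to this pair, misses by 0.8 kcal/mol, within the 1.1 kcal/mol allowed; the nitro member stays the lower member, at B3LYP/def2-SVP and at B3LYP-D3(BJ)/def2-SVP.

How often such an estimate holds was counted on some computed cases of the class; for further cases it may hold less often.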